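`C[N-:4][N:8]([N:2]=[NH2+])[C:5](=O)O>>C[N:4]([C:5](=O)O)/[N:8]=[N:2]/N` Which of the two has come furthest at the transition state: the new bond from the carboxyl carbon to the methyl-bearing nitrogen, or the old bond from that carbon to the neighbouring nitrogen of the chain?

As drawn, the reactant `C[N-:4][N:8]([N:2]=[NH2+])[C:5](=O)O` is a chain of four nitrogens with a methyl group at one end, an iminium-type terminus at the other and a carboxylic acid group on an inner nitrogen; the product is `C[N:4]([C:5](=O)O)/[N:8]=[N:2]/N`. The carboxyl group migrates between adjacent nitrogens: N4-C5 forms and C5-N8 breaks.

Reactant end of the path, transition state, product end: in that order, the Wiberg orders (IAO basis, at B3LYP-D3(BJ)/def2-SVP) of the bonds that change: N4-C5 0.02, 0.46, 1.11; C5-N8 0.81, 0.70, 0.00; N4-N8 1.46, 1.13, 1.10; N8-N2 1.36, 1.49, 1.71.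

For the carboxyl carbon C5 and its two nitrogen partners, the methyl-bearing N4 and the chain nitrogen N8, the calculation finds that of the bonds that form or break, N4-C5, which forms, has come furthest at the transition state, 41% of its change in bond order, and C5-N8, which breaks, least, 14%.

The transition state has a single imaginary frequency of 356i cm-1; of the stretching of the two forming and breaking bonds in that mode N4-C5 makes up the largest share, 83%.

Atom by atom, the IAO charge, at B3LYP-D3(BJ)/def2-SVP, in e at the reactant end of the path, the transition state, the product end: N4 -0.27, -0.23, -0.06; C5 0.61, 0.57, 0.57; N8 0.23, 0.09, -0.11; N2 -0.27, -0.10, -0.09.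

N8 is the inner nitrogen that holds the carboxyl group in the reactant and stands between N4 and N2; among the labelled atoms N8 has become more negative by 0.14 e on the way to the transition state, more than any other.

N2 is the next nitrogen of the chain, drawn with a double bond to the terminal cationic nitrogen in the reactant and with a double bond to N8 in the product; on the way to the transition state N2 has become more positive by 0.17 e: the largest such shift among the labelled atoms.

Reactant end of the path, transition state, product end: in that order, the sum of the Wiberg orders of the changing bonds that end at one atom: N8 (C5-N8, N4-N8 and N8-N2): 3.63, 3.32, 2.81, the transition state's neither the lowest nor the highest of the three by as much as 0.10.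

For the passage of the carboxyl group from N8 to N4 the computed path shows a 25.9 kcal/mol barrier in electronic energy above the minimum at the reactant end of the path at ωB97M-V/def2-TZVP//B3LYP-D3(BJ)/def2-SVP in the gas phase.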